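Question: for the reaction `C[N-:3][N+:1]#[C:4]C(F)(F)F.COC(=O)C[C:6]#[C:9]C>>COC(=O)C[c:6]1[n:3](C)[n:1][c:4](C(F)(F)F)[c:9]1C`, how high is the barrier, how long are the two forming bonds at the transition state, and how far along the path does that transition state lie?

The forecaster's first thought was that the trifluoromethyl group on C4 would pull electron density from the dipole. The step drawn here, read from left to right, is a 1,3-dipolar cycloaddition of a nitrile imine to an alkyne. In the drawing, partner A is `C[N-:3][N+:1]#[C:4]C(F)(F)F`, which bears N1, N3 and C4, and partner B is `C[C:9]#[C:6]CC(=O)OC`, which bears C6 and C9. Two bonds form, C4-C9 and N3-C6, and they close a five-membered ring made of N1, N3, C4, C6 and C9. C4 carries the trifluoromethyl group and N3 a methyl group. C9 carries a methyl group, and C6 carries a methylene that bears the ester group.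

From this start, C4 should be the more electrophilic end of the dipole. The forecaster expected C4-C9 to be the shorter of the two forming bonds at the transition state. It pictured both contacts as still long at that point. The forecaster judged that neither substituent on the alkyne would polarise the triple bond strongly. The forecaster argued that nitrile imines are reactive dipoles, and it reasoned that the electronic barrier should stay moderate. It also reasoned that joining two molecules would carry an entropic penalty in the free energy. The forecaster concluded that the free-energy barrier would combine these two contributions. It reasoned that forming the five-membered ring of the product would release much energy, and it concluded that the transition state should come early.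

Now the calculation. The saddle point has a single imaginary frequency of 335i cm-1, and of the stretching of the two forming bonds in the imaginary mode, C4-C9 makes up 68%. Along the path the bonds change in one stage.

The energies come next. Energies are given in free energy (harmonic, 1 atm) at ωB97M-V/def2-TZVP//B3LYP-D3(BJ)/def2-SVP in the gas phase and a barrier is counted from the separated molecules, unless something else is named. The overall step comes with a -95.3 kcal/mol reaction energy in free energy (harmonic, 1 atm) between the separate, relaxed molecules of the two sides at ωB97M-V/def2-TZVP//B3LYP-D3(BJ)/def2-SVP in the gas phase. For the climb to the saddle point, keeping the structures of the saddle point and of the minima on both sides as B3LYP-D3(BJ)/def2-SVP gave them, the barrier in free energy (harmonic, 1 atm) above the separated molecules in the gas phase is 18.8 kcal/mol at B3LYP-D3(BJ)/def2-SVP, 17.7 kcal/mol at B3LYP-D3(BJ)/6-31G(d), 23.6 kcal/mol at B3LYP-D3(BJ)/def2-TZVP, 26.6 kcal/mol at M06-2X/def2-TZVP and 24.6 kcal/mol at ωB97M-V/def2-TZVP. The blind forecast of 23.0 kcal/mol for the barrier in free energy (harmonic, 1 atm) above the separated molecules at ωB97M-V/def2-TZVP//B3LYP-D3(BJ)/def2-SVP in the gas phase came out 1.6 kcal/mol too low, which counts as a hit.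

Reshaping the partners for the saddle point has its cost, and the electronic distortion energy of partner B at B3LYP-D3(BJ)/def2-SVP in the gas phase, 7.9 kcal/mol, is smaller than that of partner A, 11.2 kcal/mol. Set against that cost stands an electronic interaction energy of -17.2 kcal/mol between the two distorted partners at the transition state at B3LYP-D3(BJ)/def2-SVP in the gas phase. On the frontier orbitals, the gap from the HOMO of partner B to the LUMO of partner A at B3LYP-D3(BJ)/def2-SVP, 5.5 eV, is smaller than the gap from the HOMO of partner A to the LUMO of partner B at B3LYP-D3(BJ)/def2-SVP, 7.2 eV.

The geometry of the saddle point answers the question on the carbon-carbon contact: the optimised structure has C4-C9 measuring 2.30 Å at the transition state. The forecast of 2.20 Å for C4-C9 came out 0.10 Å too short, which counts as a hit. The nitrogen-carbon contact in the same structure shows N3-C6 measuring 2.51 Å. The forecast of 2.45 Å for N3-C6 came out 0.06 Å too short, which counts as a hit. The path then closes the ring with C4-C9 measuring 1.42 Å at the product end of the path and N3-C6 measuring 1.37 Å.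

The bond orders are of Wiberg's kind, in the IAO basis and the charges are IAO charges, at B3LYP-D3(BJ)/def2-SVP. How far have the forming bonds come at the saddle point? The computed structure carries a bond order of 0.23 for C4-C9 at the transition state and a bond order of 0.17 for N3-C6. Within the partners, the same structure has a bond order of 1.54 for N1-N3, a bond order of 1.99 for C4-N1 and a bond order of 2.56 for C9-C6. As progress, C4-C9 stands at 18% of its change in bond order, and N3-C6 stands at 13% of its change in bond order. C4-C9 and N3-C6 are about equally far along at the transition state. On average the two forming bonds stand at 16% of their change in bond order at the transition state. The blind forecast that the transition state would be early holds: the saddle point is early.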